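`C[N-:4][N+:3]#[C:6]C(F)(F)F.COC[C:7](C)=[CH2:8]`

Five atoms make up the ring I have to watch: N4, N3, C6, C8 and C7. I write the reaction down as drawn: `C[N-:4][N+:3]#[C:6]C(F)(F)F.COC[C:7](C)=[CH2:8]>>COC[C@:7]1(C)[N:4](C)[N:3]=[C:6](C(F)(F)F)[CH2:8]1`.

I take the left side one molecule at a time. In `C[N-:4][N+:3]#[C:6]C(F)(F)F`, N4 carries a methyl group and the negative formal charge. N3 carries the positive formal charge and is joined to N4 by a single bond. N3 is triple-bonded to C6, and C6 holds the trifluoromethyl group. In `[CH2:8]=[C:7](C)COC`, C7 and C8 share the double bond. C8 is a methylene end. C7 carries a methyl group and a methoxymethyl group.

Now the right side. `COC[C@@:7]1(C)[CH2:8][C:6](C(F)(F)F)=[N:3][N:4]1C` holds one ring of five atoms and no formal charges. I walk round it: N4 to N3, N3 to C6, C6 to C8, C8 to C7, C7 back to N4.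

So I can fix the bookkeeping. Two bonds form, C6-C8 and N4-C7. C8-C7 drops to a single bond. C6-N3 is drawn triple on the left and double on the right. C7 ends up as a stereocentre, with the methyl group, the methoxymethyl group, C8 and N4 around it. C6 keeps the trifluoromethyl group, and N4 keeps its methyl group.

As drawn, from left to right, this step is a 1,3-dipolar cycloaddition of a nitrile imine to an alkene.

The bonds I watch are C6-C8 and N4-C7. Now I need numbers, and I settle their terms: the level is B3LYP-D3(BJ)/def2-SVP in the gas phase, the energies are given in electronic energy and a barrier is counted from the complex of the two partners, unless something else is named. Also, the charges are IAO charges and the bond orders are of Wiberg's kind, in the IAO basis.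

The atoms to look at are C6 and C8, then N4 and C7. In the calculation, at 2% of the stretch of the path in which the bonds change, the electronic energy at B3LYP-D3(BJ)/def2-SVP in the gas phase is 5.8 kcal/mol above the complex of the two partners, with C6-C8 at 2.66 Å (bond order 0.06), N4-C7 at 2.80 Å (0.05).

Where does the transition state lie? The transition state is reached at 28% of the stretch of the path in which the bonds change.

How high is the barrier? The computed climb comes to a barrier of 7.9 kcal/mol above the complex of the two partners, in electronic energy at B3LYP-D3(BJ)/def2-SVP in the gas phase. Beside it stands a barrier of 10.4 kcal/mol above the complex of the two partners, in electronic energy at ωB97M-V/def2-TZVP//B3LYP-D3(BJ)/def2-SVP in the gas phase.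

How far have the bond changes come at the transition state? Judged by how far the bond changes have come at the transition state, 19% on average (under 40% early, over 60% late), the transition state is early; the per cent of the stretch says where it lies on the way, which is another measure.

The path has a single stage.

I go back to the same four atoms, C6, C8, N4 and C7. Then, on the computed path, at 74% of the stretch of the path in which the bonds change, the electronic energy at B3LYP-D3(BJ)/def2-SVP in the gas phase is 21.4 kcal/mol below the complex of the two partners, with C6-C8 at 1.63 Å (bond order 0.91), N4-C7 at 2.08 Å (0.62).

At 74% of that stretch the path is not yet at its end: the energy there lies 41.2 kcal/mol above the minimum at the product end of the path. The calculation gives a reaction energy of -62.6 kcal/mol between the minima at the two ends of the path, in electronic energy at B3LYP-D3(BJ)/def2-SVP in the gas phase.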